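`[Rh+2:1]<-1<-2<-3<-4(<-[cH]5[cH]1[cH]2[cH-]3[cH]45)([O:5]C(C(C)(C)C)=[O:2])<-[n:3]1c(-c2[cH:4]cccc2)sc(n2nc(C)cc12)=O`

The organic partner is a phenyl ring carried on a ring that holds sulfur and is fused to a pyrazole, and the whole sits on rhodium through N3, the ring nitrogen beside the carbon bearing the phenyl. Here is the step: `[Rh+2:1]<-1<-2<-3<-4(<-[cH]5[cH]1[cH]2[cH-]3[cH]45)([O:5]C(C(C)(C)C)=[O:2])<-[n:3]1c(-c2[cH:4]cccc2)sc(n2nc(C)cc12)=O>>[Rh+2:1]<-1<-2<-3<-4<-5(<-[O:5]=C([OH:2])C(C)(C)C)(<-[cH]6[cH]1[cH-]4[cH]3[cH]26)[c:4]1c(-c2sc(=O)n3c(cc(C)n3)[n:3]52)cccc1`

The change drawn is a metalation of an aromatic carbon by rhodium, with the proton passed to a bound carboxylate. As drawn, Rh1-C4 and H4-O2 form, and C4-H4 breaks. OrbMol v2 (a neural network potential) provided energies and geometries. At the start Rh1 holds cyclopentadienyl and pivalate. The whole bears one positive charge overall, and the counterion was left out.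

Read the drawing atom by atom. The pyrazole carries a methyl group, and the sulfur ring carries a carbonyl between sulfur and a pyrazole nitrogen. C4 is a phenyl carbon next to the carbon joined to the heterocycle, and H4 is the hydrogen it carries. On the pivalate, O5 is the oxygen on the metal, and O2 is the carbonyl oxygen on the same carbon. In the drawn end, the carboxylic acid stays on Rh1 through O5, and a new ring runs through Rh1, C4, the adjacent phenyl carbon, the heterocycle carbon and N3.

The drawing gives the bonds, and it leaves the distances open. Where does C4 stand relative to the metal as the step begins, and how does it travel inward? It is not drawn, but at the start C4 is in contact with Rh1. At the transition state Rh1-C4 reads 2.22 Å; it is 2.53 Å in the first minimum and 2.02 Å in the second minimum.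

How far has H4 left C4 at the saddle, and how far does it still have to go to reach O2? C4-H4 is 1.09 Å in the first minimum and 1.27 Å in the transition state. At the transition state H4-O2 is 1.41 Å, in the second minimum 0.98 Å.

Does the hydrogen pass along a straight line between carbon and oxygen? The angle C4-H4-O2 measures 162° at the transition state.

What happens to the hold of O5 on the metal while O2 takes the hydrogen? Rh1-O5 passes from 2.01 Å through 2.05 Å at the saddle point to 2.13 Å. At the transition state the angle O5-Rh1-C4 comes to 102°.

Does the nitrogen anchor move during all this? Rh1-N3 goes from 2.11 Å in the first minimum to 2.11 Å at the transition state and to 2.10 Å in the second minimum. The angle N3-Rh1-C4 moves from 77° in the transition structure to 79° in the second minimum.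

What does the climb cost, and where does the path end? OrbMol v2 imitates ωB97M-V/def2-TZVPD; a small network trained at that level on similar steps corrected the electronic energies. The start is the form with one carboxylate arm free, and the cost of getting there from the chelate is not counted. Counting starts at the starting minimum, in gas-phase electronic energy. The path crosses a saddle point 3.2 kcal/mol above the start. The path was followed from one starting conformer. The second minimum sits 19.1 kcal/mol below the first. Zero-point energy is not part of the electronic energies, and a hydrogen moves in this step.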